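What exactly changes when this silyl ketone becomes its silyl enol ether, and what should I allow for in its barrier?

Start with the drawing, `C[Si:5](C)(C)[CH2:8][C:4](c1c(F)c(F)c(F)c(F)c1F)=[O:3]>>C[Si:5](C)(C)[O:3][C:4](c1c(F)c(F)c(F)c(F)c1F)=[CH2:8]`, where a trimethylsilyl group sits on C8 and a pentafluorophenyl ring sits on C4, with the carbonyl oxygen O3 on that same carbon. As drawn, from left to right, this step is a 1,3-shift of a silyl group from carbon to oxygen.

Let us take the reactant atom by atom. C4 is the carbonyl carbon: it carries O3 through a double bond, and the aryl ring and C8 through single bonds. C8 is a methylene carbon, which bears two hydrogens besides its links to C4 and Si5. Si5 carries three methyl groups, and its fourth bond is the one to C8. O3 is bonded to C4 alone. The path from Si5 to O3 runs through C8 and C4, which places silicon and oxygen at the two ends of a chain of four atoms.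

The aryl ring has six carbons. Five carry one fluorine each, and the sixth is joined to the carbonyl carbon. Neither side of the reaction carries a formal charge, and both sides hold the same atoms, so the two molecules are isomers.

Four bonds change. Si5-C8 breaks and Si5-O3 forms, which leaves O3 bonded to both Si5 and C4. C8-C4 rises to a double bond and C4-O3 drops to a single bond, so C8, with its two hydrogens, is now the methylene end of a carbon-carbon double bond.

Gas phase, electronic energies, barriers from the reactant at its lowest located minimum; the geometries come from B3LYP-D3(BJ)/def2-SVP. Between B3LYP-D3(BJ)/def2-SVP and ωB97M-V/def2-TZVP this step's barrier moves by -3.2 kcal/mol: from 35.4 kcal/mol to 32.2 kcal/mol. In its class, 83 steps computed alike, the same change comes to -3.5 kcal/mol in the median and to between -4.1 kcal/mol and -2.8 kcal/mol in eight of ten: this step lies inside that span. The barrier at B3LYP-D3(BJ)/def2-SVP with the class's median added came within 0.7 kcal/mol of the barrier at ωB97M-V/def2-TZVP in eight of ten or more of these steps: allow for as much on a next step of the class. For this step too the sum came within the allowance: 31.9 kcal/mol, 0.3 kcal/mol from its barrier at ωB97M-V/def2-TZVP; without the median added the miss is 3.2 kcal/mol; this step is one of the 83 steps counted.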